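Question: for the step `C=[CH:5][N:6]([N:7]=[NH2+])[CH2-:9]>>C=[CH:5][N:7](N)[N:6]=[CH2:9]`, what did a forecast made from the structures alone say about the barrier, the lengths of the two reacting bonds and the position of the transition state, and what does the calculation give for each?

The forecaster could see the two drawn structures, the list of bonds that change, the method and the medium. It could see no energy, no geometry and no bond order. As drawn, the reactant `C=[CH:5][N:6]([CH2-:9])[N:7]=[NH2+]` carries a vinyl group on N6 through C5. N6 also bears the formally anionic methylene carbon C9 and is joined to N7, which is doubly bonded to a terminal nitrogen drawn with a positive charge. In the product `C=[CH:5][N:7](N)[N:6]=[CH2:9]` no formal charges are left. The vinyl carbon now stands on N7, the terminal nitrogen is a plain amino group, and C9 is drawn doubly bonded to N6. So N7-C5 forms, C5-N6 breaks, and C9-N6 rises to a double bond.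

The forecaster reasoned that the negative carbon would push electrons toward N6 while the cationic side would pull the vinyl group across. It pictured a bridged arrangement in which C5 would be partly bonded to both nitrogens. The forecaster thought that a vinyl group should migrate readily, since its pi system could stabilise such a bridge. The forecaster argued that push and pull would act in concert, so the barrier was expected to stay below that of a shift in a neutral molecule. The forecaster judged that quenching the separated charges should release a great deal of energy, so the transition state was expected to be early. On the geometry, the forecaster expected the breaking bond to be stretched only somewhat, while the forming bond was expected to be still long.

Now the calculation, beginning with the geometry of the saddle point. The optimised structure has an N7-C5 distance of 1.74 Å at the transition state. For this forming bond, the forecast of 2.15 Å for N7-C5 came out 0.41 Å too long. The bond that the vinyl group gives up starts from a C5-N6 distance of 1.43 Å at the reactant end of the path, and at the saddle point the computed structure shows a C5-N6 distance of 1.60 Å at the transition state. The forecast of 1.75 Å for C5-N6 came out 0.15 Å too long, which counts as a hit.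

The next question is how far the bonds have changed, and for that a convention is needed: by bond order is meant the Wiberg bond order in the IAO basis, by charge the IAO charge, at B3LYP-D3(BJ)/def2-SVP. Counted in this way, N7-C5 has covered 45% of the way to its product bond order at the transition state, and C5-N6 has covered 35% of the way to its product bond order. On average the two forming and breaking bonds stand at 40% of their change in bond order. As to where the saddle point lies on the path, the blind forecast that the transition state would be early holds: the transition state is early.

What remains is the height of the climb. The convention is this: energies are given in electronic energy at M06-2X/def2-TZVP//B3LYP-D3(BJ)/def2-SVP in the gas phase, unless something else is named, and a barrier is counted from the minimum at the reactant end of the path. The migration of the vinyl group from N6 to N7 has a barrier in electronic energy above the minimum at the reactant end of the path at M06-2X/def2-TZVP//B3LYP-D3(BJ)/def2-SVP in the gas phase that comes to 41.8 kcal/mol. Set against that number, the blind forecast of 14.0 kcal/mol for the barrier in electronic energy above the minimum at the reactant end of the path at M06-2X/def2-TZVP//B3LYP-D3(BJ)/def2-SVP in the gas phase came out 27.8 kcal/mol too low.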